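Take only what is drawn: `C[B:1](C)[C@@H:9]1[CH:8]=[CH:2][CH:5]=[C:3]1c1cccc(F)c1>>C[B:1](C)[C@H:8]1[CH:9]=[C:3](c2cccc(F)c2)[CH:5]=[CH:2]1`. On the left a dimethylboryl group sits on C9, which also carries a hydrogen and lies between C8 and C3. C3 carries the fluorophenyl group, so the boron starts next to the aryl-bearing carbon. C8, the other neighbour, carries only hydrogen. On the right the boron stands on C8: B1-C8 forms and B1-C9 breaks. The drawing moves the double bonds in the same step: C9-C3 rises to a double bond, C2-C5 rises to a double bond, C8-C2 drops to a single bond and C5-C3 drops to a single bond. The step drawn here, read from left to right, is a [1,5]-sigmatropic shift of a boryl group around a cyclopentadiene ring.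

What should the climb cost? The forecaster pictured a bridged transition state. It reasoned that the shift should be facile because the empty boron p orbital could bind sideways to the ring's pi cloud.

And the balance between the two isomers? The forecaster expected the product to be the more stable one. The forecaster mistakenly reasoned that the fluorophenyl group would be conjugated with the whole diene there; that is true of the reactant, while in the product the group is cross-conjugated. It reasoned as well that the contact between boron and the aryl group would ease with the boron one carbon away. The forecaster thought the difference should be small because the two isomers share one skeleton.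

Every height needs a convention: unless something else is named, an energy here is an electronic energy at ωB97M-V/def2-TZVP on geometries from B3LYP-D3(BJ)/def2-SVP in the gas phase, and a barrier is counted from the reactant at its lowest located minimum. How high is the saddle point, then? The calculation finds a barrier of 3.9 kcal/mol in electronic energy above the reactant at its lowest located minimum at ωB97M-V/def2-TZVP//B3LYP-D3(BJ)/def2-SVP in the gas phase. The blind forecast of 22.0 kcal/mol for the barrier in electronic energy above the reactant at its lowest located minimum at ωB97M-V/def2-TZVP//B3LYP-D3(BJ)/def2-SVP in the gas phase was 18.1 kcal/mol too high.

Is a bare electronic figure enough? Zero-point energy is the vibrational energy that a molecule keeps even at absolute zero. With that term included, the climb stands at a barrier of 3.8 kcal/mol in electronic energy with zero-point energy above the reactant at its lowest located minimum at ωB97M-V/def2-TZVP//B3LYP-D3(BJ)/def2-SVP in the gas phase. Thermal terms are the next question, and here the computed answer is a barrier of 3.3 kcal/mol in enthalpy above the reactant at its lowest located minimum at ωB97M-V/def2-TZVP//B3LYP-D3(BJ)/def2-SVP in the gas phase. What of free energy? The harmonic treatment yields a barrier of 4.6 kcal/mol in free energy (harmonic, 1 atm) above the reactant at its lowest located minimum at ωB97M-V/def2-TZVP//B3LYP-D3(BJ)/def2-SVP in the gas phase. A second treatment of the low modes brings a barrier of 4.3 kcal/mol in free energy (low modes after Grimme, 1 atm) above the reactant at its lowest located minimum at ωB97M-V/def2-TZVP//B3LYP-D3(BJ)/def2-SVP in the gas phase. For the other standard state, the calculation reports a barrier of 4.6 kcal/mol in free energy (harmonic, 1 M) above the reactant at its lowest located minimum at ωB97M-V/def2-TZVP//B3LYP-D3(BJ)/def2-SVP in the gas phase and a barrier of 4.3 kcal/mol in free energy (low modes after Grimme, 1 M) above the reactant at its lowest located minimum at ωB97M-V/def2-TZVP//B3LYP-D3(BJ)/def2-SVP in the gas phase.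

From where does the count start? So far the zero has been the reactant at its lowest located minimum. The path has a zero of its own, and from there the climb is a barrier of 3.9 kcal/mol in electronic energy above the minimum at the reactant end of the path at ωB97M-V/def2-TZVP//B3LYP-D3(BJ)/def2-SVP in the gas phase.

Where does the step lead? The calculation arrives at a reaction energy in electronic energy between the minima at the two ends of the path at ωB97M-V/def2-TZVP//B3LYP-D3(BJ)/def2-SVP in the gas phase that comes to 1.6 kcal/mol. The two sides also show a reaction energy in electronic energy between the separate, relaxed molecules of the two sides at ωB97M-V/def2-TZVP//B3LYP-D3(BJ)/def2-SVP in the gas phase that comes to 1.6 kcal/mol. The path also has a reaction energy in electronic energy between the minima at the two ends of the path at B3LYP-D3(BJ)/def2-SVP in the gas phase that comes to 2.5 kcal/mol. The blind forecast of -3.0 kcal/mol for the reaction energy in electronic energy between the separate, relaxed molecules of the two sides at ωB97M-V/def2-TZVP//B3LYP-D3(BJ)/def2-SVP in the gas phase was 4.6 kcal/mol too low.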